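In `[CH:9]#[N+:6][CH2-:1].C[C:2](C)=[CH:7]C=O>>C[C:2]1(C)[CH2:1][N:6]=[CH:9][C@H:7]1C=O`, which bonds have to be made and broken among C9, N6, C1, C2 and C7?

The step drawn here, read from left to right, is a 1,3-dipolar cycloaddition of a nitrile ylide to an alkene.

Two bonds form: C9-C7 and C1-C2. C7-C2 drops to a single bond. No bond breaks as drawn, and every atom of both molecules ends up in the product.

Which atoms does the nitrile ylide bring? It is a chain of three heavy atoms: C9, N6 and C1. C9 is the terminal carbon, bears one hydrogen and is triply bonded to N6. N6 carries the formal positive charge and bears no hydrogen. C1 is a methylene end and carries the formal negative charge. So both carbon ends of the chain take a new bond, and N6, in the middle, takes none.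

Which atoms does the alkene bring? It is an unsaturated aldehyde with five carbons. C2 and C7 are joined by the drawn double bond. C2 bears two methyl groups and no hydrogen. C7 bears one hydrogen and the aldehyde group, whose carbon is joined directly to C7.

Which end meets which? C1, the methylene end, bonds to C2, the carbon with the two methyl groups. C9 bonds to C7, the carbon with the aldehyde group.

What is new in the product? A five-membered ring runs through C2, C1, N6, C9 and C7, with a double bond between N6 and C9 and no formal charge left. C7 is now a stereocentre, drawn with one configuration.

The geometries come from B3LYP-D3(BJ)/def2-SVP; the barriers, electronic energies in the gas phase, count from the separated molecules. From B3LYP-D3(BJ)/def2-SVP to ωB97M-V/def2-TZVP this step's barrier goes from 3.3 kcal/mol to 5.9 kcal/mol: by +2.6 kcal/mol. In its class, 104 steps computed alike, the same change comes to +2.7 kcal/mol in the median and to between +2.2 kcal/mol and +3.2 kcal/mol in eight of ten: this step lies inside that span. What to allow for on a next step of this class computed alike: 0.5 kcal/mol around the barrier at B3LYP-D3(BJ)/def2-SVP with the class's median added, as in eight of ten or more of these steps. For this step too the sum came within the allowance: 6.0 kcal/mol, 0.1 kcal/mol from its barrier at ωB97M-V/def2-TZVP; with nothing added the two barriers lie 2.6 kcal/mol apart; this step is one of the 104 steps counted.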